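Bonds to be made and broken in `C[N:4]1[C:8](=[O:3])[C:7](=[O:6])[CH:2]=[C:5]1c1ccc(-c2ccco2)cc1>>C/[N:4]=[C:5](\c1ccc(-c2ccco2)cc1)[CH:2]=[C:7]=[O:6].[C-:8]#[O+:3]`: N4-C8 and C8-C7 break, N4-C5 and C7-C2 rise to double bonds, C8-O3 rises to a triple bond, and C2-C5 drops to a single bond. The step drawn here, read from left to right, is a loss of carbon monoxide from a pyrrole-2,3-dione to an imidoylketene.

Start with the reactant, as drawn. It has a five-membered ring made of N4, C8, C7, C2 and C5. N4 is the ring nitrogen and carries a methyl group. C8 and C7 are neighbouring carbonyl carbons: C8 bears O3 and is bonded to N4, while C7 bears O6 and is bonded to C2. C2 carries the one ring hydrogen and is double-bonded to C5. C5 closes the ring back to N4 and carries the aryl group, a benzene ring substituted at opposite positions, with C5 at one end and a furan ring at the other, joined through the furan carbon next to its oxygen. The methyl group, the benzene ring and the furan ring stay outside the list of changing bonds, and the hydrogen stays on C2.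

Now look at C8: its two ring bonds go to N4 and C7, and its remaining partner is O3. With both ring bonds cut, C8 and O3 leave as carbon monoxide, the second product, and the ring opens between N4 and C7. What is new in the open chain is an imine at N4-C5, with N4 bearing the methyl group and C5 the aryl group, and a ketene at the far end, where C7 has double bonds to both C2 and O6.

On geometries from B3LYP-D3(BJ)/def2-SVP throughout: electronic energies in the gas phase, with barriers from the reactant at its lowest located minimum. The barrier of this step: 46.0 kcal/mol at B3LYP/def2-SVP; 45.8 kcal/mol at B3LYP-D3(BJ)/def2-SVP; the move, -0.2 kcal/mol. Among the 84 steps of its class computed alike the median move is -0.5 kcal/mol; between -1.0 kcal/mol and -0.1 kcal/mol lie eight of ten: this step lies inside that span. A small median move, -0.5 kcal/mol: on a next step of this class computed alike allow for 0.5 kcal/mol around the barrier at B3LYP/def2-SVP with the median added: so near the sum came to the barrier at B3LYP-D3(BJ)/def2-SVP in eight of ten or more of these steps. For this step too the sum came within the allowance: 45.5 kcal/mol, 0.3 kcal/mol from its barrier at B3LYP-D3(BJ)/def2-SVP.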